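The reaction is `C=[C:1]1C(C)[CH:3]1[NH:9][C:4](C)=O>>[H]/[N:9]=[CH:3]\C(C)[C:1](=C)[C:4](C)=O`. How high is the barrier of this step, and is its transition state early, central or late? For the convention of the answer, the level is B3LYP-D3/TZVP in the gas phase and the energies are given in electronic energy, unless something else is named; a barrier is counted from the reactant as the data set optimised it on its own. The RGD1 data set gives the energies, at B3LYP-D3/TZVP; ours, on the set's geometries, are the bond orders and charges, at B3LYP-D3(BJ)/def2-SVP; the set assigned the saddle point to this reaction with a trained classifier, and it reports no path followed from it at a DFT level.

Which bonds change? In the reactant, C1 and C3 are two of the three ring atoms of a cyclopropane. C1 bears a methylene group outside the ring, and C3 bears the nitrogen N9. N9 is bonded to the acetyl carbon C4. In the product the small ring is gone. C1-C3 breaks and C4-N9 breaks, while C4-C1 forms. C3-N9 rises to a double bond, so the product holds an imine at one side and an acetyl group on C1 at the other.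

What kind of transition state does that call for? The four reacting atoms C1, C3, N9 and C4 close a ring of four atoms at the saddle point. The acetyl group changes its partner from N9 to C1, and the ring bond next to it opens.

How high should the barrier be? The forecaster reasoned that a four-centre shift of an acetyl group joined to a carbon-carbon cleavage would pay for poor orbital overlap. It reasoned that the opening of the three-membered ring would take something off that cost. The forecaster thought that the product would gain from the new double bond to nitrogen and from the carbonyl group standing next to the methylene double bond.

The calculation gives a 72.4 kcal/mol barrier in electronic energy at B3LYP-D3/TZVP in the gas phase (above the reactant as the data set optimised it on its own). On the height of the climb: the blind forecast of 37.0 kcal/mol for the barrier in electronic energy at B3LYP-D3/TZVP in the gas phase (above the reactant as the data set optimised it on its own) came out 35.4 kcal/mol too low.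

What does the step give back? The calculation finds a reaction energy of -9.3 kcal/mol in electronic energy at B3LYP-D3/TZVP in the gas phase (between the molecules of the two sides, each as the data set optimised it on its own). For the way back it gives a reverse barrier of 81.7 kcal/mol in electronic energy at B3LYP-D3/TZVP in the gas phase (above the product as the data set optimised it on its own).

How long are the changing bonds at the saddle point? The forecaster expected the ring bond to be well stretched but not broken. It expected the new bond to the alkene carbon to be a little longer than that, since it thought that bond formation would be less far along than the ring opening.

The saddle point of the calculation shows 1.80 Å for C4-C1 and 1.77 Å for C1-C3 and 1.67 Å for C4-N9 at the transition state. On the new bond: the forecast of 2.15 Å for C4-C1 came out 0.35 Å too long. On the ring bond: the forecast of 2.10 Å for C1-C3 came out 0.33 Å too long.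

How far has each bond changed there? On the terms used, bond orders are Wiberg bond orders in the IAO basis and charges are IAO charges, at B3LYP-D3(BJ)/def2-SVP on the data set's geometries. The calculation gives a bond order of 0.58 for C4-C1 at the transition state, a bond order of 0.45 for C1-C3 and a bond order of 0.66 for C4-N9. The bond between C3 and N9 shows a bond order of 1.17 for C3-N9. On each bond's share: C4-C1 has made 60% of its change in bond order, C1-C3 has made 54% of its change in bond order, and C4-N9 has made 45% of its change in bond order. By this measure, the forecaster's guess that bond formation would be less far along than the ring opening did not hold.

Where does that place the transition state? On the average of the three: the three forming and breaking bonds have made 53% of their change in bond order on average. The transition state is central.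

The answer: a barrier of 72.4 kcal/mol in electronic energy at B3LYP-D3/TZVP in the gas phase (above the reactant as the data set optimised it on its own); a central transition state.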